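Start at the reactant end of the path, with the left side of this scheme: `Clc1ccc([C:8]#[N+:2][S-:5])cc1.CS[C:4]#[C:3]C>>CS[c:4]1[c:8](-c2ccc(Cl)cc2)[n:2][s:5][c:3]1C`. Read that side atom by atom. In the nitrile sulfide, C8 carries the chlorophenyl ring and is drawn with a triple bond to N2. N2 carries a formal positive charge and is joined to S5, which carries a formal negative charge. The reacting chain therefore runs C8, N2, S5, with a carbon at one end and a sulfur at the other. The alkyne has C4 and C3 joined by a triple bond; C4 carries a methylthio group and C3 carries a methyl group.

The step drawn here, read from left to right, is a 1,3-dipolar cycloaddition of a nitrile sulfide to an alkyne.

Now the right side of the scheme. Two bonds form: C8-C4 and S5-C3. The carbon with the methylthio group therefore ends up beside the carbon with the chlorophenyl ring, and the carbon with the methyl group ends up on sulfur. N2 and S5 stay joined, and the drawing shows no bond that breaks. The product has a new five-membered ring with one nitrogen and one sulfur in it, and the chlorophenyl ring hangs on it as a separate ring. C8-N2 and C4-C3, both triple bonds on the left, are bonds of that new ring on the right.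

Reading this as a synthetic chemist, I want two things from the calculation: the place of the transition state and its height. For every number that comes, unless something else is named, an energy here is an electronic energy at B3LYP-D3(BJ)/def2-SVP in the gas phase, and a barrier is counted from the complex of the two partners. For the bonds, by bond order is meant the Wiberg bond order in the IAO basis.

Where does the transition state lie? The transition state comes at 24% of the stretch of the path in which the bonds change, and judged by how far the bond changes have come, the transition state is early.

How high is it? The climb comes out as a barrier of 17.4 kcal/mol in electronic energy above the complex of the two partners at B3LYP-D3(BJ)/def2-SVP in the gas phase. Beside it stands a barrier of 18.4 kcal/mol in electronic energy above the complex of the two partners at ωB97M-V/def2-TZVP//B3LYP-D3(BJ)/def2-SVP in the gas phase.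

Along the path the bonds change in one stage.

How long are C8-C4 and S5-C3 further along the path? 49% into the stretch of the path in which the bonds change, the electronic energy at B3LYP-D3(BJ)/def2-SVP in the gas phase stands at 5.1 kcal/mol above the complex of the two partners; C8-C4 is 1.95 Å long (bond order 0.65), S5-C3 is 2.43 Å long (0.60).

Stay with C8-C4 and S5-C3 once more. 99% into that stretch the energy stands at -51.7 kcal/mol; C8-C4 is 1.48 Å long (bond order 1.16), S5-C3 is 1.82 Å long (1.10).

The point at 99% of that stretch is not the path's end: its energy stands 17.1 kcal/mol above the minimum at the product end of the path. The step as a whole carries a reaction energy in electronic energy between the minima at the two ends of the path at B3LYP-D3(BJ)/def2-SVP in the gas phase that comes to -68.8 kcal/mol. With the geometries unchanged, a better level, ωB97M-V/def2-TZVP, gives this step a reaction energy of -77.7 kcal/mol.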